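In `C[C@@H:7]([CH2:4][CH:2]=[CH2:6])[C:1](Cl)=[CH2:9]>>C/[CH:7]=[C:1](/Cl)[CH2:9][CH2:6][CH:2]=[CH2:4]`, a methyl group sits on C7 and a chlorine on C1. C7 and C1 are bonded to each other, which puts these two groups on neighbouring carbons. C1 carries the methylene end C9 through a double bond. C7 also holds a hydrogen and the methylene carbon C4, and C4 is bonded to C2, which ends the chain in a double bond to C6.

What changes between the two sides? C6-C9 forms, and C4-C7 breaks. C2-C4 rises to a double bond and C7-C1 rises to a double bond, while C6-C2 drops to a single bond and C1-C9 drops to a single bond. The methyl group and the chlorine stay on their carbons, which now share a double bond. As drawn, from left to right, this step is a Cope rearrangement.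

What shape does the step pass through? The saddle point and the minima on both sides were optimised at B3LYP-D3(BJ)/def2-SVP in the gas phase. At the saddle point the reacting atoms form a ring of six atoms, in a boat shape.

How high does that saddle point stand, and what energy separates the two ends of the step? The setting, unless another is named: electronic energy, B3LYP-D3(BJ)/def2-SVP, the gas phase, with a barrier measured from the reactant at its lowest located minimum. The calculation arrives at a 38.1 kcal/mol barrier in electronic energy above the reactant at its lowest located minimum at B3LYP-D3(BJ)/def2-SVP in the gas phase. For the step as a whole it has a -0.8 kcal/mol reaction energy in electronic energy between the reactant and the product, each at its lowest located minimum at B3LYP-D3(BJ)/def2-SVP in the gas phase.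

Two further levels enter as single points on those optimised structures. What does M06-2X/6-31G(d) give? Its answer for the climb is a 42.3 kcal/mol barrier in electronic energy above the reactant at its lowest located minimum at M06-2X/6-31G(d)//B3LYP-D3(BJ)/def2-SVP in the gas phase. Between the two ends of the step comes a -0.6 kcal/mol reaction energy in electronic energy between the reactant and the product, each at its lowest located minimum at M06-2X/6-31G(d)//B3LYP-D3(BJ)/def2-SVP in the gas phase. Set against B3LYP-D3(BJ)/def2-SVP, M06-2X/6-31G(d)//B3LYP-D3(BJ)/def2-SVP raises the barrier, counted from the reactant at its lowest located minimum, by 4.2 kcal/mol; both barriers are in electronic energy in the gas phase.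

What remains is ωB97M-V/def2-TZVP: which barrier and which reaction energy does it give for this step? Here the calculation comes to a 44.4 kcal/mol barrier in electronic energy above the reactant at its lowest located minimum at ωB97M-V/def2-TZVP//B3LYP-D3(BJ)/def2-SVP in the gas phase. The two ends of the step stand at a -0.1 kcal/mol reaction energy in electronic energy between the reactant and the product, each at its lowest located minimum at ωB97M-V/def2-TZVP//B3LYP-D3(BJ)/def2-SVP in the gas phase. Set against B3LYP-D3(BJ)/def2-SVP, ωB97M-V/def2-TZVP//B3LYP-D3(BJ)/def2-SVP raises the barrier, counted from the reactant at its lowest located minimum, by 6.3 kcal/mol; both barriers are in electronic energy in the gas phase.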